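The bonds to be made and broken, named by their atom labels, can be read from the reaction `CC(=O)[C:4]#[N+:8][S-:6].C1COC([C:1]#[N:7])O1>>CC(=O)[c:4]1[n:8][s:6][c:1](C2OCCO2)[n:7]1`. As drawn, from left to right, this step is a 1,3-dipolar cycloaddition of a nitrile sulfide to a nitrile. New on the product side are C4-N7 and S6-C1, and none of the bonds between labelled atoms is gone outright. C4-N8 and N7-C1 are triple bonds on the reactant side; in a Kekulé drawing of the product, each of them is a double bond. The reactant `CC(=O)[C:4]#[N+:8][S-:6]` holds the three-atom unit C4, N8, S6, with a formal positive charge on N8 and a formal negative charge on S6. S6 is a terminal atom, bonded to N8 alone, and C4 carries an acetyl group through its carbonyl carbon. The reactant `[N:7]#[C:1]C1OCCO1` is a nitrile whose terminal atom N7 is bonded to C1 alone. C1 is attached to a carbon of a five-membered dioxolane ring; that ring carbon stands between the two ring oxygens and carries one hydrogen. The product `CC(=O)[c:4]1[n:8][s:6][c:1](C2OCCO2)[n:7]1` is neutral and contains a five-membered ring of the atoms C4, N8, S6, C1 and N7. In it, C4 bears the acetyl group and C1 the dioxolane ring. One set of geometries, optimised at B3LYP-D3(BJ)/def2-SVP, serves both levels; a reaction energy is the difference between the separate, relaxed molecules of the two sides; electronic energies in the gas phase are used throughout. From B3LYP/def2-SVP to B3LYP-D3(BJ)/def2-SVP this step's reaction energy goes from -49.0 kcal/mol to -56.2 kcal/mol: the reaction energy shifts by -7.2 kcal/mol. Over 61 counted steps of this class, shifts run from -7.8 kcal/mol to -5.9 kcal/mol in eight cases of ten, with a median of -7.0 kcal/mol; among those counted, this step lies inside that span. For a further step of this class, take 7.0 kcal/mol off its reaction energy at B3LYP/def2-SVP to estimate the one at B3LYP-D3(BJ)/def2-SVP, give or take 1.1 kcal/mol, as far as that span reaches from the median; it is the shift's spread that the margin measures: how near either level comes to the true value is another matter. For this step the rule yields -49.0 kcal/mol less 7.0 kcal/mol, that is -56.0 kcal/mol; the calculation at B3LYP-D3(BJ)/def2-SVP has -56.2 kcal/mol; the difference, 0.2 kcal/mol, is inside the margin.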